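On the reacting carbons of this bicycle I see a para-fluorophenyl group at one bridgehead, a hydrogen at the other, and two trifluoromethyl groups on the alkene that joins them: `Fc1ccc([C@@:3]23O[C@@H:9]([CH:4]=[CH:7]2)[C:2](C(F)(F)F)=[C:6]3C(F)(F)F)cc1>>Fc1ccc(-[c:3]2o[cH:9][c:2](C(F)(F)F)[c:6]2C(F)(F)F)cc1.[CH:7]#[CH:4]`.

As drawn, from left to right, this step is a retro-Diels-Alder loss of an alkyne from a 7-oxanorbornadiene to a furan.

The starting material is a six-membered carbon ring spanned by one oxygen atom. That oxygen links the two bridgehead carbons, C3 and C9. C3 carries the para-fluorophenyl group, and C9 carries a hydrogen. Two two-carbon bridges also run between these bridgeheads. One is the alkene of C4 and C7, with one hydrogen on each carbon and no other group; C7 is bonded to C3, and C4 is bonded to C9. The other is the alkene of C2 and C6, where each carbon bears a trifluoromethyl group; C6 is bonded to C3, and C2 is bonded to C9. The fluorophenyl ring is attached through C3, and none of its own bonds changes.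

Two bonds break: C3-C7 and C9-C4. These two breaks free the bridge that carries only hydrogens. C4-C7 rises to a triple bond, and that pair of carbons leaves as ethyne, with one hydrogen on each end. In the part that stays, C3-C6 rises to a double bond, C2-C9 rises to a double bond, and C6-C2 drops to a single bond. The oxygen keeps its bonds to C3 and C9. What is new in the larger product is the furan ring, which bears the para-fluorophenyl group on C3, a hydrogen on C9, and the two trifluoromethyl groups on the neighbouring carbons C6 and C2.

Barriers from the reactant at its lowest located minimum, in electronic energy, in the gas phase, on geometries optimised at B3LYP-D3(BJ)/def2-SVP. This step's barrier is 33.9 kcal/mol at B3LYP/def2-SVP and 33.9 kcal/mol at B3LYP-D3(BJ)/def2-SVP: it moves by 0.0 kcal/mol. For that change the class's median is -0.1 kcal/mol over 153 steps computed alike; eight of ten lie between -0.5 kcal/mol and +0.7 kcal/mol; this step lies inside that span. A small median move, -0.1 kcal/mol: on a next step of this class computed alike allow for 0.8 kcal/mol around the barrier at B3LYP/def2-SVP with the median added: so near the sum came to the barrier at B3LYP-D3(BJ)/def2-SVP in eight of ten or more of these steps. Tried on this step: 33.8 kcal/mol expected, 33.9 kcal/mol found at B3LYP-D3(BJ)/def2-SVP: off by 0.1 kcal/mol, inside the allowance.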